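In `O=[N+]([O-])c1cccc([C@@H:6]2C[CH:8]=[CH:9][CH:4]=[CH:2]2)c1>>O=[N+]([O-])c1cccc([C:6]2=[CH:2][CH:4]=[CH:9][CH2:8]C2)c1`, C6 bears H6 and a phenyl ring with a nitro group meta to the point of attachment, and C6 is also bonded to C2 and to an unlabelled methylene carbon. The step drawn here, read from left to right, is a [1,5]-sigmatropic hydrogen shift.

The reactant is a carbocycle of six ring atoms with that nitrophenyl group as its one substituent. One aromatic carbon-hydrogen position separates the carbon bearing the nitro group from the carbon attached to the carbocycle. The nitro group is drawn with a positive nitrogen and a negative oxygen, and the molecule as a whole is neutral. In the carbocycle, C2-C4 and C9-C8 are double bonds, and the single bond C4-C9 joins them into a conjugated diene. Each of C2, C4, C9 and C8 bears one hydrogen and no other group. C6 is a stereocentre as drawn. The methylene carbon links C8 back to C6 and carries no label, and none of its bonds changes. Read along the diene, C6, C2, C4, C9 and C8 form an unbranched chain of five carbons, with H6 bonded to one end in the reactant and to the other end in the product.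

The H6-C6 bond breaks and the H6-C8 bond forms. C6-C2 rises to a double bond, and so does C4-C9. C2-C4 drops to a single bond, and so does C9-C8. No bond of the nitrophenyl group changes.

The product is an isomer of the reactant, and its new diene carries the nitrophenyl group at its end carbon, C6, which now bears no hydrogen. C8 is now a methylene carbon holding the former H6, next to the unlabelled methylene carbon, and the product has no stereocentre.

B3LYP-D3(BJ)/def2-SVP for energies, geometries and harmonic frequencies alike, an ideal gas at 298.15 K and 1 atm; in this class one molecule passes through the saddle point, and barriers count from the reactant at its lowest located minimum. A Gibbs free energy of activation adds to the electronic barrier the changes in zero-point energy, thermal enthalpy and, times minus the temperature, entropy. In electronic energy 39.1 kcal/mol, in free energy 36.2 kcal/mol: this reaction's correction comes to -2.9 kcal/mol. Over 610 counted reactions of the class: a median of -1.9 kcal/mol, -2.9 kcal/mol to -1.1 kcal/mol for four in five; here it lies at the lower end of that range. A margin of 1.0 kcal/mol around the electronic barrier less 1.9 kcal/mol took in at least four in five of these reactions: keep it for a further reaction. For this reaction the median correction gives 37.2 kcal/mol, the computed barrier 36.2 kcal/mol: a gap of 1.0 kcal/mol, inside the margin.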